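Let us start with what you can read off the drawing of `C[N:1]([N:4]=O)[CH2:2][O:5]O`. N1 is an amine nitrogen with three partners: a methyl group, the nitroso nitrogen N4, and the methylene carbon C2. N4 carries a doubly bonded oxygen. C2 in turn holds O5, and O5 is the inner oxygen of a hydroperoxy group, with a hydroxyl oxygen on its other side. So the nitroso group and the hydroperoxy group sit on neighbouring atoms, N1 and C2.

Now look at the products, `C[N:1]=[CH2:2]` and `O=[N:4][O:5]O`. What has to happen? The whole step is `C[N:1]([N:4]=O)[CH2:2][O:5]O>>C[N:1]=[CH2:2].O=[N:4][O:5]O`. N1-N4 breaks. C2-O5 breaks. O5-N4 forms. That leaves N1 and C2 each with a free valence toward the other, and C2-N1 rises to a double bond. The hydroperoxy group has moved from carbon to the nitroso nitrogen, and the molecule has come apart into two fragments.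

Which atoms take part? Just N1, C2, O5 and N4. At the saddle point these reacting atoms form a ring of four atoms.

Here are the open questions for you. How high is the barrier of such an exchange? And how does the number depend on the level that is asked? Before any energy, you need the convention: the level is B3LYP-D3(BJ)/def2-SVP in the gas phase and the energies are given in electronic energy, unless something else is named; a barrier is counted from the minimum at the reactant end of the path.

The saddle point and the minima on both sides of it were optimised at that level, and every other level is a single point on those geometries. What does the geometry's own level say? The climb comes out as a barrier of 55.4 kcal/mol in electronic energy above the minimum at the reactant end of the path at B3LYP-D3(BJ)/def2-SVP in the gas phase. For the balance of the step you get a reaction energy in electronic energy between the minima at the two ends of the path at B3LYP-D3(BJ)/def2-SVP in the gas phase that comes to 33.0 kcal/mol.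

Take the level without the dispersion term next. There the calculation finds a barrier of 55.9 kcal/mol in electronic energy above the minimum at the reactant end of the path at B3LYP/def2-SVP//B3LYP-D3(BJ)/def2-SVP in the gas phase. Set against the starting level, going from B3LYP-D3(BJ)/def2-SVP to B3LYP/def2-SVP//B3LYP-D3(BJ)/def2-SVP, in electronic energy in the gas phase, moves the barrier, counted from the minimum at the reactant end of the path, by 0.4 kcal/mol, which counts as about the same. The two ends of the path are separated by a reaction energy in electronic energy between the minima at the two ends of the path at B3LYP/def2-SVP//B3LYP-D3(BJ)/def2-SVP in the gas phase that comes to 31.9 kcal/mol.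

Now a different name altogether. What do you read there? The same saddle point has a barrier of 67.6 kcal/mol in electronic energy above the minimum at the reactant end of the path at M06-2X/def2-TZVP//B3LYP-D3(BJ)/def2-SVP in the gas phase. As for the shift, going from B3LYP-D3(BJ)/def2-SVP to M06-2X/def2-TZVP//B3LYP-D3(BJ)/def2-SVP, in electronic energy in the gas phase, raises the barrier, counted from the minimum at the reactant end of the path, by 12.2 kcal/mol. Alongside it stands a reaction energy in electronic energy between the minima at the two ends of the path at M06-2X/def2-TZVP//B3LYP-D3(BJ)/def2-SVP in the gas phase that comes to 33.6 kcal/mol.

One level remains. It yields a barrier of 62.7 kcal/mol in electronic energy above the minimum at the reactant end of the path at ωB97M-V/def2-TZVP//B3LYP-D3(BJ)/def2-SVP in the gas phase. The step itself shows a reaction energy in electronic energy between the minima at the two ends of the path at ωB97M-V/def2-TZVP//B3LYP-D3(BJ)/def2-SVP in the gas phase that comes to 30.1 kcal/mol. And the shift against the level of the geometry? In this case, going from B3LYP-D3(BJ)/def2-SVP to ωB97M-V/def2-TZVP//B3LYP-D3(BJ)/def2-SVP, in electronic energy in the gas phase, raises the barrier, counted from the minimum at the reactant end of the path, by 7.2 kcal/mol.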